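Start with the drawing and look at what sits on the reacting atoms: `OC[c:7]1[n:8][n:9][cH:10][n:4][n:5]1.CO[C:11]#[CH:1]>>CO[C:11]1=[CH:1][C@:7]2(CO)[N:8]=[N:9][C@H:10]1[N:4]=[N:5]2`. In the six-membered ring of `OC[c:7]1[n:8][n:9][cH:10][n:4][n:5]1`, C7 carries a hydroxymethyl group and C10 carries a hydrogen. Each of these two carbons stands between two ring nitrogens: C7 between N5 and N8, C10 between N4 and N9. On `[CH:1]#[C:11]OC`, C11 bears the methoxy group and C1 is the terminal carbon with its hydrogen. Two bonds form, C7-C1 and C10-C11. In the drawn product, N8-N9 and N5-N4 are double bonds, and a double bond joins C1 and C11 where you see a triple bond on the left. As drawn, from left to right, this step is a Diels-Alder reaction of an azine with an alkyne.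

What would you forecast from these structures alone? The forecaster reasoned that each ring carbon was electron-deficient between its two nitrogens, so the alkyne would have to supply the electrons. It reasoned that the methoxy oxygen would push density onto C1 and make C1 the nucleophilic end. C1 should reach in toward C7 first, and the forecaster expected C10-C11 to close later. The forecaster thought the two partners well matched, and it expected that match to keep the barrier down. It expected a single stage, with one transition state and no intermediate. The transition state should lie early, with little ring distortion needed and the forming bonds still long.

Now to the calculation. Unless something else is named, barriers are counted from the complex of the two partners and given in electronic energy, in the gas phase, at B3LYP-D3(BJ)/def2-SVP. The charges are IAO charges and the bond orders are of Wiberg's kind, in the IAO basis.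

Take C7-C1 and C10-C11 as your two bonds to watch. 26% into the stretch of the path in which the bonds change, the electronic energy at B3LYP-D3(BJ)/def2-SVP in the gas phase stands at 16.3 kcal/mol above the complex of the two partners; C7-C1 is 2.33 Å long (bond order 0.16), C10-C11 is 2.36 Å long (0.15).

Where does the transition state lie? The transition state is reached at 42% of the stretch of the path in which the bonds change.

How high does it stand? The climb comes out as a 20.1 kcal/mol barrier above the complex of the two partners, in electronic energy at ωB97M-V/def2-TZVP//B3LYP-D3(BJ)/def2-SVP in the gas phase. The path's own barrier comes to an 18.7 kcal/mol barrier above the complex of the two partners, in electronic energy at B3LYP-D3(BJ)/def2-SVP in the gas phase. The blind forecast of 15.0 kcal/mol for the barrier in electronic energy above the complex of the two partners at B3LYP-D3(BJ)/def2-SVP in the gas phase was 3.7 kcal/mol too low.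

As for its position, the blind forecast that the transition state would be early holds: early or late is judged here by the bond orders: on average the two forming bonds have come 30% of their way at the transition state (early under 40%, late over 60%), which makes it early; the place on the way, in per cent of the stretch, is a second measure.

And the two new bonds, do they change one after the other? The blind forecast that C7-C1 would change before C10-C11 along the path does not hold: along the path C7-C1 and C10-C11 change together. C7-C1 reaches half of its change at 55% of the stretch of the path in which the bonds change, and C10-C11 reaches half of its change at 57% of that stretch.

How many stages does the path run in? The blind forecast that the path would run in one stage holds: the path runs in one stage.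

Look again at C7-C1 and C10-C11. 51% into the stretch of the path in which the bonds change, the electronic energy at B3LYP-D3(BJ)/def2-SVP in the gas phase stands at 17.2 kcal/mol above the complex of the two partners; C7-C1 is 2.07 Å long (bond order 0.44), C10-C11 is 2.09 Å long (0.41).

The point at 51% of that stretch is not the path's end: its energy stands 57.5 kcal/mol above the minimum at the product end of the path. The calculation finds a -40.3 kcal/mol reaction energy between the minima at the two ends of the path, in electronic energy at B3LYP-D3(BJ)/def2-SVP in the gas phase.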